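In `CCC(=O)[C@H:5]1[C:2](=O)[O:1][C:7]1=C(C)C>>CCC(=O)[CH:5]=[C:2]=O.CC(C)=[C:7]=[O:1]` two bonds break, C5-C7 and C2-O1, opposite sides of the reactant's ring, and no bond forms between atoms that were unbonded in the reactant. The reactant is a cyclic ester whose single ring has four members, three carbons and one oxygen. C2 is the carbonyl carbon of the ester, and O1, the ring oxygen, links it to C7. C7 carries an exocyclic double bond to a carbon with two methyl groups. C5, the stereocentre of the ring, stands between C2 and C7 and bears one hydrogen and a propanoyl group, attached through its ketone carbon. The ring opens into two ketenes. C5-C2 rises to a double bond, and C2 now bears two double bonds, one to C5 and one to its carbonyl oxygen. O1-C7 rises to a double bond, and C7 now stands between O1 and the carbon with the two methyl groups, doubly bonded to each.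

We have computed 54 reactions of this reaction's class ourselves and counted them into a card (the numbers of one class's reactions, counted together); as drawn, each of them is a [2+2] cycloreversion of a 4-alkylidene beta-lactone to two ketenes; without exception they start from a beta-lactone with no group at position 3 and an exocyclic double bond at position 4 whose outer carbon bears either one group or methyl and a second group, a 4-isopropylidene beta-lactone with one group at position 3, or a 4-methylene beta-lactone with methyl and a second group at position 3. All energies here are electronic, at ωB97M-V/def2-TZVP//B3LYP-D3(BJ)/def2-SVP in the gas phase, and a barrier is measured from the minimum at the reactant end of the path. The card's barriers have a median of 49.7 kcal/mol; eight of ten lie between 45.1 kcal/mol and 54.1 kcal/mol. With each member left out in turn, the median of the others misses its barrier by 2.6 kcal/mol on the mean and comes within two kcal/mol for 52% of them. The estimate for this reaction is 49.6 kcal/mol: the median of the members beside it. Calculated, this reaction's barrier is 53.3 kcal/mol. Among the card's barriers this one lies inside the span that holds eight of ten. Estimate and calculation lie 3.7 kcal/mol apart, the estimate too low; on the mean the card errs by 2.6 kcal/mol, so this miss is the larger. At the saddle point, C5-C7 measures 1.61 Å to 1.77 Å in eight of ten of the card's reactions, 1.65 Å by the card's estimate and 1.69 Å in the calculation; C2-O1 measures 2.32 Å to 2.46 Å in eight of ten of the card's reactions, 2.41 Å by the card's estimate and 2.45 Å in the calculation.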